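`FC(F)(F)[C:9]([CH:6]=[C:10]=[O:7])=[O:3].[CH2:2]=[O:8]>>FC(F)(F)[C:9]1=[CH:6][C:10](=[O:7])[O:8][CH2:2][O:3]1`

`CC(C)C[C:9](=[O:3])[CH:6]=[C:10]=[O:7].[CH2:2]=[O:8]>>CC(C)C[C:9]1=[CH:6][C:10](=[O:7])[O:8][CH2:2][O:3]1`

Taken from left to right as drawn, each of the two reactions is a [4+2] cycloaddition of an alpha-oxoketene with a carbonyl compound to a 1,3-dioxin-4-one.

One group separates the two reactions: the trifluoromethyl member has a trifluoromethyl group on C9, where the isobutyl member has an isobutyl group. The left-hand side of each member holds two molecules, an alpha-oxoketene and formaldehyde. In the alpha-oxoketene, C9 is a carbonyl carbon, doubly bonded to O3 and singly bonded to C6, while C6 is doubly bonded to C10, which is in turn doubly bonded to O7. Formaldehyde brings the double bond C2-O8. The right-hand side of each member is one molecule with a six-membered ring. Its ring runs from O3 through C9, C6, C10, O8 and C2 back to O3. Two bonds form, O3-C2 and C10-O8. C9-C6 rises to a double bond, while O3-C9, C6-C10 and C2-O8 each drop to a single bond. On both sides of each reaction the varied group is attached directly to C9, an atom whose bonds to O3 and C6 both change, and it stands next to those two atoms.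

The four reaction energies are electronic energies, computed for the gas phase; lower means more negative or less positive, and a lower member is named only where the two differ by more than 1.0 kcal/mol; the four numbers rest on the structures optimised at B3LYP-D3(BJ)/def2-SVP; both reaction energies are defined alike: the difference between the separate, relaxed molecules of the two sides, with the left-hand side subtracted.

At B3LYP-D3(BJ)/def2-SVP, -35.2 kcal/mol is computed as the reaction energy of the trifluoromethyl member, -37.1 kcal/mol as that of the isobutyl member, so that the isobutyl member lies 1.9 kcal/mol lower.

Taken at B3LYP-D3(BJ)/def2-TZVP, the reaction energy is -28.8 kcal/mol in the trifluoromethyl member's case and -30.5 kcal/mol in the isobutyl member's; the two differ by 1.7 kcal/mol, with the isobutyl member the lower.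

On paper, the isobutyl member's reaction forwards and the trifluoromethyl member's backwards add up to an exchange, whose energy is the isobutyl member's reaction energy less the trifluoromethyl member's.

The trifluoromethyl member's reaction energy shifts by +6.4 kcal/mol between B3LYP-D3(BJ)/def2-SVP and B3LYP-D3(BJ)/def2-TZVP; the isobutyl member's shifts by +6.6 kcal/mol; the difference reads -1.9 kcal/mol at B3LYP-D3(BJ)/def2-SVP and -1.7 kcal/mol at B3LYP-D3(BJ)/def2-TZVP and so changes by 0.2 kcal/mol.

The count for this class covers 828 pairs built from 470 reactions: this change of level shifts a reaction energy by 7.5 kcal/mol and the difference within a pair by 0.5 kcal/mol, median sizes; in eight pairs out of ten the difference changes by at most 1.0 kcal/mol; of 555 pairs with a lower member at B3LYP-D3(BJ)/def2-SVP, that member is still the lower at B3LYP-D3(BJ)/def2-TZVP in 506, the other one in none, and the call is too close in 49; this pair was itself counted for the class.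

If a pair is a new one of this class, take the difference as it stands at B3LYP-D3(BJ)/def2-SVP and use that value at B3LYP-D3(BJ)/def2-TZVP: eight pairs out of ten stay within 1.0 kcal/mol; the lower member stays the lower in 506 of 555 pairs that can be ranked; one reaction energy alone shifts by 7.5 kcal/mol in the median, at least double the 0.5 kcal/mol of a difference; the 1.0 kcal/mol reflects how the differences scatter, not how accurate either level is.

In this pair the difference changes by 0.2 kcal/mol, within the rule's 1.0 kcal/mol; and the isobutyl member keeps the lower reaction energy from B3LYP-D3(BJ)/def2-SVP to B3LYP-D3(BJ)/def2-TZVP.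

How often such an estimate holds was counted on some computed cases of the class; for further cases it may hold less often.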